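Which bonds have to be made and broken in `CC(=O)[C:5]#[N+:3][O-:1].CC/[CH:4]=[CH:2]\C>>CC[C@@H:4]1[O:1][N:3]=[C:5](C(C)=O)[C@@H:2]1C`?

The step drawn here, read from left to right, is a 1,3-dipolar cycloaddition of a nitrile oxide to an alkene.

C5-C2 and O1-C4 are the new bonds on the product side, and these two bonds join the two molecules. No bond between two atoms is gone outright. C5-N3 is triple in the nitrile oxide and double in the product, and C2-C4 drops to a single bond.

What are the molecules on the two sides? On the left stands a nitrile oxide whose carbon C5 carries an acetyl group, with a formal positive charge on N3 and a formal negative charge on O1. Its partner is an open-chain alkene of five carbons, drawn cis about C2-C4. On the right stands one neutral molecule, a five-membered ring made up of O1, N3, C5, C2 and C4.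

What sits at the reacting atoms? C2 bears a methyl group and one hydrogen, and C4 bears an ethyl group and one hydrogen. O1 therefore ends up on the carbon with the ethyl group, and C5 on the carbon with the methyl group. In the product, C2 and C4 are both drawn as stereocentres.

The geometries come from B3LYP-D3(BJ)/def2-SVP and stay the same at both levels; reaction energies are differences between the separate, relaxed molecules of the two sides; the comparison is of electronic energies in the gas phase.

From B3LYP-D3(BJ)/def2-SVP to B3LYP-D3(BJ)/def2-TZVP this step's reaction energy goes from -49.3 kcal/mol to -44.6 kcal/mol: a shift of +4.7 kcal/mol.

Within the class, over 1,539 counted steps, shifts run from +3.3 kcal/mol to +5.6 kcal/mol in eight cases of ten, with a median of +4.4 kcal/mol; this step, one of those counted, lies inside that span.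

For a further step of this class, add 4.4 kcal/mol to the value at B3LYP-D3(BJ)/def2-SVP, and the result estimates that step's reaction energy at B3LYP-D3(BJ)/def2-TZVP, usually to within 1.2 kcal/mol (how far that span reaches from its median); such a margin covers the move from one level to the other and says nothing of the error left at the second.

Applied to this step, the rule turns -49.3 kcal/mol into -44.9 kcal/mol (plus 4.4 kcal/mol), where B3LYP-D3(BJ)/def2-TZVP gives -44.6 kcal/mol; the two values lie 0.3 kcal/mol apart, inside the margin.

How often such an estimate holds was counted on some computed cases of the class; for further cases it may hold less often.

This step's reaction energy is better taken from ωB97M-V/def2-TZVP, which on the same geometries gives -56.4 kcal/mol.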